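The forecaster reasoned from `C(C[N:7](Cc1scc2CC(F)(CCc12)F)CC[C@]1(CCO[C@@]2(COCC2)C1)c1ccccn1)C[CH2:4][Br:8]>>C1[CH2:4][N+:7](Cc2c3CCC(F)(F)Cc3cs2)(CC[C@]2(c3ncccc3)C[C@]3(COCC3)OCC2)CC1.[Br-:8]` that a neutral molecule would become a quaternary ammonium and bromide ion pair, and that charge would separate. The drawing shows a displacement of bromide by an amine of the same chain, which closes a ring. The chain on N7 holds four carbons, and its terminal carbon C4 bears Br8. N7 carries two further arms, one to a thiophene ring and one to a spiro system. N7-C4 forms and C4-Br8 breaks.

The forecaster reasoned that nothing in the gas phase would stabilise the separating charge. It judged that this would be the main penalty of the step. The nitrogen's three alkyl-type substituents should make it a good donor, and they should help spread the positive charge. C4 should be easy to reach as an unhindered primary carbon. Closing a five-membered ring should cost little, and only a few rotors should freeze, so the free energy barrier should stay close to the electronic one. The tether should prevent a perfectly linear approach, and that should cost some energy. The large arms should get in the nitrogen's way slightly. The departing bromide might gain some help from nearby carbon-hydrogen bonds. The forecaster concluded that the charge penalty would remain the main cost in the barrier. The forecaster reasoned that C4-Br8 should be well stretched at the saddle point. It reasoned that N7-C4 should stay longer there than a finished ammonium bond, and that the gas phase would impose this late character.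

The neural network potential OrbMol v2 yielded both energies and geometries. The measure is gas-phase free energy (low modes after Grimme, 298 K, 1 atm), from the minimum on the reactant side. The ring closure faces a 26.1 kcal/mol barrier. The blind guess of 22.0 kcal/mol for the barrier came out 4.1 kcal/mol too low. The calculation also gives a reaction energy of 3.4 kcal/mol between the two end minima, with the products still together as an ion pair. One starting conformer lies behind the barrier.

The bond orders are Wiberg values, computed with GFN2-xTB. How far have the two bonds changed at the saddle point? The optimised structure shows a bond order of 0.32 for N7-C4 at the saddle beside a bond order of 0.55 for C4-Br8.

On the nitrogen side, the product has N7-C4 of length 1.53 Å in the path's last minimum. Beside it stands an N7-C4 distance of 2.05 Å at the saddle point. The guess of 2.05 Å for N7-C4 was right to the printed digit. For the bromide side, the reactant has C4-Br8 at 1.95 Å at the reactant end of the path. Next to it comes a C4-Br8 distance of 2.53 Å at the saddle. The forecast of 2.55 Å for C4-Br8 lay 0.02 Å too long. The potential imitates ωB97M-V/def2-TZVPD. The uphill reaction energy belongs to the gas phase. A polar solvent stabilises the ammonium and bromide ions, and there such a ring closure runs downhill.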